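`C[C:1](CC1CCCC1)=[O+:6][BH3-:4]`

Reading the left side of the step: C1 carries a methyl group and a cyclopentylmethyl group and is double-bonded to O6, and O6 is bonded to B4, which holds three hydrogens, one of them H4. As drawn, the step is `C[C:1](CC1CCCC1)=[O+:6][BH3-:4]>>C[C@@H:1](CC1CCCC1)[O:6][BH2:4]`. As drawn, from left to right, this step is a hydride shift from boron to carbon in the Lewis adduct of a borane and a carbonyl compound.

Left-hand molecule, for my own notes: the carbonyl partner is a ketone, its oxygen O6 tied to a borane, with a formal plus charge on O6 and a formal minus charge on B4. The methylene of the cyclopentylmethyl group links C1 to the ring. C1 has three neighbours here, and B4 has four.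

Right-hand molecule: a neutral species with no formal charges anywhere. C1 now has four different partners (the former H4, O6, the methyl group and the cyclopentylmethyl group), and the drawing gives this stereocentre a defined configuration. O6 is singly bonded to C1 and to B4, and B4 has three neighbours: O6 and two hydrogens.

Bond changes: H4 passes from B4 to C1. H4-C1 is the new bond. B4-H4 breaks. C1-O6 drops to a single bond.

Reaction energies are differences between the reactant and the product, each at its lowest located minimum; the geometries come from B3LYP-D3(BJ)/def2-SVP and stay the same at both levels; all energies are electronic energies in the gas phase. This step's reaction energy is -31.4 kcal/mol at B3LYP-D3(BJ)/def2-SVP and -30.6 kcal/mol at B3LYP-D3(BJ)/def2-TZVP: the reaction energy shifts by +0.8 kcal/mol. Among the 253 steps counted for this class, the median shift is +1.1 kcal/mol, with eight of ten between +0.3 kcal/mol and +1.5 kcal/mol; among those counted, this step lies inside that span. As to a further step of the class, the reaction energy at B3LYP-D3(BJ)/def2-TZVP is estimated as the one at B3LYP-D3(BJ)/def2-SVP plus 1.1 kcal/mol, usually to within 0.8 kcal/mol, as far as that span reaches from the median; it is the shift's spread that the margin measures: how near either level comes to the true value is another matter. For this step the rule yields -31.4 kcal/mol plus 1.1 kcal/mol, that is -30.3 kcal/mol; the calculation at B3LYP-D3(BJ)/def2-TZVP has -30.6 kcal/mol, a gap of 0.3 kcal/mol, inside the margin.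

How often such an estimate holds was counted on some computed cases of the class; for further cases it may hold less often.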